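`C/[N+:4]([CH2-:5])=[CH:8]/[C:9](C)=O.FC(F)(F)[CH:2]=[CH2:7]`

Two bonds have to be made here, C8-C2 and C5-C7, and no bond is drawn as breaking. C2-C7 and N4-C8 each drop to a single bond. Let us put both partners on the board and read them slowly. One partner is `C/[N+:4]([CH2-:5])=[CH:8]/[C:9](C)=O`. In it N4 carries a methyl group and a formal positive charge. N4 is joined to C5, a methylene end with a formal negative charge, and by a double bond to C8. C8 carries one hydrogen and the carbonyl carbon C9, and C9 carries a methyl group and the carbonyl oxygen. The other partner is `FC(F)(F)[CH:2]=[CH2:7]`. There C2 carries the trifluoromethyl group and one hydrogen, C7 is the terminal methylene, and a double bond joins the two. Now we pair up the ends: C5 meets C7, C8 meets C2, and N4 stays between C5 and C8.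

The product, `C[C:9](=O)[C@@H:8]1[C@@H:2](C(F)(F)F)[CH2:7][CH2:5][N:4]1C`, has a five-membered ring holding one nitrogen. Walking round that ring, we pass N4, C5, C7, C2 and C8. C2 keeps the trifluoromethyl group, C8 keeps C9, and N4 keeps its methyl group.

As drawn, from left to right, this step is a 1,3-dipolar cycloaddition of an azomethine ylide to an alkene.

What is open for us? Where along the stretch in which the bonds change does the transition state lie? How high does it stand? Do C8-C2 and C5-C7 change together, or one after the other? How much energy separates the two ends of the path? The transition state we follow is endo, with the C9 carbonyl group s-cis to the reacting N4-C8 double bond.

Two conventions go on the board now. Unless something else is named, an energy here is an electronic energy at B3LYP-D3(BJ)/def2-SVP in the gas phase, and a barrier is counted from the complex of the two partners. By bond order is meant the Wiberg bond order in the IAO basis, by charge the IAO charge.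

We start near the reactant end of the stretch, and we keep our eyes on the gap between C8 and C2 and the gap between C5 and C7. 2% into the stretch of the path in which the bonds change, the electronic energy at B3LYP-D3(BJ)/def2-SVP in the gas phase stands at 1.5 kcal/mol above the complex of the two partners; C8-C2 is 2.84 Å long (bond order 0.06), C5-C7 is 2.74 Å long (0.09).

Next we look for the top of the climb. The transition state comes at 35% of the stretch of the path in which the bonds change. The climb to that saddle point comes out as a 4.5 kcal/mol barrier in electronic energy above the complex of the two partners at B3LYP-D3(BJ)/def2-SVP in the gas phase. Right beside it we write a 7.2 kcal/mol barrier in electronic energy above the complex of the two partners at ωB97M-V/def2-TZVP//B3LYP-D3(BJ)/def2-SVP in the gas phase.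

How far have the bond changes come at that saddle point? Judged by how far the bond changes have come, the transition state is early. And how many stages does the whole path have? The path has a single stage.

That leaves the question of the two new bonds, and we take each one on its own. C5-C7 reaches half of its change at 45% of the stretch of the path in which the bonds change. C8-C2 reaches half of its change at 64% of that stretch.

Now we return to the same two gaps and the energy, at one more place on the path. 50% into the stretch of the path in which the bonds change, the electronic energy at B3LYP-D3(BJ)/def2-SVP in the gas phase stands at 1.7 kcal/mol above the complex of the two partners; C8-C2 is 2.41 Å long (bond order 0.34), C5-C7 is 2.02 Å long (0.60).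

At 50% of that stretch the path is not yet at its end: the energy there lies 43.3 kcal/mol above the minimum at the product end of the path. The calculation gives a reaction energy in electronic energy between the minima at the two ends of the path at B3LYP-D3(BJ)/def2-SVP in the gas phase that comes to -41.6 kcal/mol.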